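`FC(F)(F)[C:9]#[N+:7][O-:3].C/[CH:6]=[CH:2]\CO>>C[C@H:6]1[O:3][N:7]=[C:9](C(F)(F)F)[C@H:2]1CO`

`FC(F)(F)[C:9]#[N+:7][O-:3].C/[CH:6]=[CH:2]\Cl>>C[C@@H:6]1[O:3][N:7]=[C:9](C(F)(F)F)[C@@H:2]1Cl`

Read from left to right, both reactions drawn here are of one class: each is a 1,3-dipolar cycloaddition of a nitrile oxide to an alkene.

In both reactions the nitrile oxide is the same molecule: a chain of C9, N7 and O3, with a trifluoromethyl group on C9, a formal plus charge on N7 and a formal minus charge on O3. The two alkenes also share their core, a C2-C6 double bond with a methyl group on C6. Two new bonds form, C9-C2 and O3-C6, so the three-atom chain of the nitrile oxide closes across the two alkene carbons. No bond breaks outright: C2-C6 drops to a single bond, and the triple bond C9-N7 becomes a double bond. The one group that is changed sits on C2: a hydroxymethyl group in the hydroxymethyl member, a chlorine atom in the chloro member. It therefore stands directly on a reacting atom, one that gains a bond, here the new bond to C9. Each product is a neutral isoxazoline, a ring of five atoms running O3, N7, C9, C2 and C6, with the formal charges gone. The hydroxymethyl member ends in a ring bearing a hydroxymethyl group, the chloro member in a ring bearing a chlorine atom.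

No structure is optimised anew in the solvent model: the geometries are the gas-phase ones; a barrier means, for both members, the height above the separated molecules; gaps of 1.0 kcal/mol or less are left uncalled; the kind of energy and the level stay the same throughout: electronic energy, at B3LYP-D3(BJ)/def2-SVP.

In the gas phase, the hydroxymethyl member has a barrier of 5.9 kcal/mol and the chloro member one of 8.8 kcal/mol: the hydroxymethyl member has the lower one, by 2.9 kcal/mol.

In a conductor-like polarizable continuum model of toluene the barrier is 6.1 kcal/mol for the hydroxymethyl member and 9.3 kcal/mol for the chloro member; the hydroxymethyl member's is the lower by 3.2 kcal/mol.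

The hydroxymethyl member's barrier moves by +0.2 kcal/mol from the gas phase to the conductor-like model of toluene, the chloro member's by +0.5 kcal/mol: the gap (the chloro member's barrier less the hydroxymethyl member's) goes from +2.9 kcal/mol to +3.2 kcal/mol and so moves by 0.3 kcal/mol.

Among 781 counted pairs that 884 reactions of the class form, a barrier's move has a median size of 0.9 kcal/mol, a gap's move one of 0.2 kcal/mol, and eight of ten gaps move by no more than 0.4 kcal/mol; 445 of the pairs have a gap that is called in the gas phase: in the conductor-like model of toluene the order is kept in 420 of these, turned round in none and too close to call in 25; the count holds this pair too.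

Turning to a further pair of the class, the gap in the conductor-like model of toluene is usually found within 0.4 kcal/mol of the gap in the gas phase; a barrier by itself moves by 0.9 kcal/mol in the median, at least twice as far as a gap (0.2 kcal/mol); none of these numbers says how accurate the continuum model is.

This pair's own move of the gap, 0.3 kcal/mol, lies within the 0.4 kcal/mol of eight in ten; and the order stands: the lower barrier is the hydroxymethyl member's in the gas phase and in the conductor-like model of toluene.

How often such an estimate holds was counted on some computed cases of the class; for further cases it may hold less often.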